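`Fc1cccc([CH2:6][OH:5])c1.COC[N:2]=[CH2:7]`

The bonds to be made are H6-C7 and H5-N2, and the bonds to be broken are H6-C6 and O5-H5, in the step drawn as `Fc1cccc([CH2:6][OH:5])c1.COC[N:2]=[CH2:7]>>Fc1cccc([CH:6]=[O:5])c1.COC[NH:2][CH3:7]`.

As drawn, from left to right, this step is an uncatalysed transfer of two hydrogens from an alcohol to an imine.

Read the drawing atom by atom. The alcohol carries both hydrogens that travel: H5 sits on O5, and H6 sits on C6, the carbon joined to the fluorinated benzene ring. The imine receives them, H5 at N2 and H6 at C7, its terminal carbon. C6-O5 rises to a double bond, and C7-N2 drops to a single bond. The fluorine, the ring and the methoxymethyl group on N2 carry no bond that changes as drawn.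

How high does the saddle point of this step lie? From which point is that height counted, and with which level of theory?

A height needs a convention before it means anything. The setting, unless another is named: electronic energy, ωB97M-V/def2-TZVP//B3LYP-D3(BJ)/def2-SVP, the gas phase, with a barrier measured from the separated molecules. The saddle point of the double transfer comes out with a barrier of 25.6 kcal/mol above the separated molecules, in electronic energy at ωB97M-V/def2-TZVP//B3LYP-D3(BJ)/def2-SVP in the gas phase.

That count begins with the alcohol and the imine apart from each other. What does the same saddle point come to once the two have met? The calculation gives a barrier of 35.5 kcal/mol above the complex of the two partners, in electronic energy at ωB97M-V/def2-TZVP//B3LYP-D3(BJ)/def2-SVP in the gas phase.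

How far apart do the two starting points lie at the level of the geometries? Counted from the complex of the two partners the barrier in electronic energy at B3LYP-D3(BJ)/def2-SVP in the gas phase is 14.4 kcal/mol higher than counted from the separated molecules. The depth of the complex is no sharp number here: in a double-zeta basis close partners borrow each other's basis functions, and that lowers both the complex and the transition state by a few kcal/mol against the separated molecules.

Now hold every structure fixed and change only the method that assigns the energies. What does each level make of the same saddle point and the same minima? Side by side, the barrier in electronic energy above the separated molecules in the gas phase, always with the saddle point and the minima on both sides as optimised at B3LYP-D3(BJ)/def2-SVP, comes to 13.7 kcal/mol at B3LYP-D3(BJ)/def2-SVP, 24.9 kcal/mol at M06-2X/6-311+G(d,p), 17.9 kcal/mol at PBE0-D3(BJ)/def2-TZVP, 23.2 kcal/mol at ωB97X-D/6-311+G(d,p) and 25.6 kcal/mol at ωB97M-V/def2-TZVP.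

How far does each of the others move from the level that supplied the geometries? For one of them, going from B3LYP-D3(BJ)/def2-SVP to PBE0-D3(BJ)/def2-TZVP//B3LYP-D3(BJ)/def2-SVP, in electronic energy in the gas phase, raises the barrier, counted from the separated molecules, by 4.2 kcal/mol. For another, going from B3LYP-D3(BJ)/def2-SVP to ωB97X-D/6-311+G(d,p)//B3LYP-D3(BJ)/def2-SVP, in electronic energy in the gas phase, raises the barrier, counted from the separated molecules, by 9.5 kcal/mol. For a third, going from B3LYP-D3(BJ)/def2-SVP to M06-2X/6-311+G(d,p)//B3LYP-D3(BJ)/def2-SVP, in electronic energy in the gas phase, raises the barrier, counted from the separated molecules, by 11.2 kcal/mol.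

One question stays open: where does the step lead? Its product side holds `O=Cc1cccc(F)c1` and `CNCOC`, and the energy of that end against the reactant end closes the account. The calculation finds a reaction energy of -9.5 kcal/mol between the minima at the two ends of the path, in electronic energy at ωB97M-V/def2-TZVP//B3LYP-D3(BJ)/def2-SVP in the gas phase. The optimisation itself yields a reaction energy of -10.6 kcal/mol between the minima at the two ends of the path, in electronic energy at B3LYP-D3(BJ)/def2-SVP in the gas phase.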